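A: Start with the reactant as drawn, `CCC(=O)/[CH:5]=[CH:6]\[O:4][CH2:3]/[CH:1]=[CH:7]/C`. C5 carries a propanoyl group and one hydrogen. Its double-bond partner C6 is bonded to O4, O4 is bonded to the methylene carbon C3, C3 is joined to C1, and C1 is doubly bonded to C7, which carries a methyl group.

B: Then C5 and C7 are the two ends of a six-atom chain. What has to change?

A: C5-C7 forms and O4-C3 breaks. C6-O4 rises to a double bond and C3-C1 rises to a double bond, while C5-C6 drops to a single bond and C1-C7 drops to a single bond. The product holds an aldehyde group at C6 and a vinyl group at C7.

B: Where is the fork, if the bonds are the same on both paths?

A: In the name of the shape. The six reacting atoms form a ring at the transition state, a chair on one path and a boat on the other. The chair path ends in `[CH2:3]=[CH:1][C@H:7](C)[C@@H:5]([CH:6]=[O:4])C(=O)CC` and the boat path in `[CH2:3]=[CH:1][C@H:7](C)[C@H:5]([CH:6]=[O:4])C(=O)CC`, which differ in the configuration drawn at C5.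

B: What would one expect from the structures alone?

A: The forecaster reasoned that the methyl group on C7 would do little to tell the two paths apart. It reasoned that the cis double bond at C5 would force the propanoyl group into a pseudoaxial position in the chair. The forecaster thought that the boat would give that group relief and let it stay conjugated. The forecaster argued that the boat would still eclipse the two partial bonds and bring the flagpole hydrogens on C1 and C6 close to each other. The forecaster judged that the substituents would reduce these costs and would leave them in place. The forecaster expected that the chair path would have the lower barrier, and it guessed a figure for the gap between the two paths. Energies are given in electronic energy at ωB97M-V/def2-TZVP//B3LYP-D3(BJ)/def2-SVP in the gas phase, unless something else is named, and a barrier is counted from the reactant at its lowest located minimum. On the order of the two paths: the blind forecast that the chair path would have the lower barrier holds: the barrier in electronic energy above the reactant at its lowest located minimum at ωB97M-V/def2-TZVP//B3LYP-D3(BJ)/def2-SVP in the gas phase on the boat path, 34.4 kcal/mol, is higher than that on the chair path, 29.9 kcal/mol. The blind forecast of 3.0 kcal/mol for the gap by which the chair path would lie below the other, both barriers taken in electronic energy above the reactant at its lowest located minimum at ωB97M-V/def2-TZVP//B3LYP-D3(BJ)/def2-SVP in the gas phase, came out 1.5 kcal/mol too small, which counts as a hit.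

B: And the comparison between the paths in the calculation?

A: The chair path is favoured over the boat path, of the paths computed. Put as one figure, the barrier in electronic energy above the reactant at its lowest located minimum at ωB97M-V/def2-TZVP//B3LYP-D3(BJ)/def2-SVP in the gas phase of the chair path lies 4.5 kcal/mol below that of the boat path.

B: Now the saddle points. Where does each one stand on its path?

A: By bond order is meant the Wiberg bond order in the IAO basis, by charge the IAO charge, at B3LYP-D3(BJ)/def2-SVP. The transition state is central in both paths. At the chair transition state, O4-C3 is further along than C5-C7, and at the boat transition state, C5-C7 is less advanced than O4-C3.

B: Which measures at the transition state can be set side by side?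

A: The two paths are about the same in the share of its change in bond order that C5-C7 has made, the share of its change in bond order that O4-C3 has made, the charge on C5, the charge on O4 and the charge on C3, all at the transition state.

B: What about C7, the carbon with the methyl group?

A: The charge on C7 at the boat transition state, 0.00 e, is more positive than that at the chair transition state, -0.03 e.

B: And the two products?

A: The reaction energy in electronic energy between the separate, relaxed molecules of the two sides at ωB97M-V/def2-TZVP//B3LYP-D3(BJ)/def2-SVP in the gas phase on the boat path, -14.2 kcal/mol, and that on the chair path, -14.3 kcal/mol, are about the same.

B: What do the two barriers look like on the method that gave the geometries?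

A: The barrier in electronic energy above the reactant at its lowest located minimum at B3LYP-D3(BJ)/def2-SVP in the gas phase on the boat path, 27.7 kcal/mol, is higher than that on the chair path, 24.0 kcal/mol.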